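The bonds you have to make and the multiple bonds you have to give up all carry atom labels in this reaction: `FC(F)(F)[C:2]#[N+:8][O-:7].CO[C@H](C)[CH:6]=[O:5]>>CO[C@H](C)[C@H:6]1[O:7][N:8]=[C:2](C(F)(F)F)[O:5]1`. As drawn, from left to right, this step is a 1,3-dipolar cycloaddition of a nitrile oxide to a carbonyl group. What are the two molecules? On the left stands the nitrile oxide, where C2 is triply bonded to N8 and N8 is singly bonded to O7. The drawing puts a formal positive charge on N8 and a formal negative charge on O7. C2 carries a trifluoromethyl group as its one substituent. Beside it stands an aldehyde, drawn as a single enantiomer. Its carbonyl group joins C6 and O5 by a double bond. C6 bears one hydrogen and a stereocentre, and that stereocentre holds a methoxy group, a methyl group and a hydrogen.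

Which bonds are new? C2-O5 forms, joining the nitrile oxide's carbon to the carbonyl oxygen. O7-C6 forms, joining the nitrile oxide's oxygen to the carbonyl carbon. And what becomes of the multiple bonds? O5-C6 drops to a single bond. C2-N8, drawn triple on the left, is drawn double on the right. O7-N8 is drawn single on both sides. Where are the formal charges in the product? The drawing shows none.

What do you have at the end? You have a five-membered ring that runs C6, O7, N8, C2, O5 and back to C6. C2 now bears the trifluoromethyl group, two ring neighbours and its double bond to N8. C6 now bears two ring oxygens, its hydrogen and the side chain, and it is drawn as a new stereocentre. Counted from the separated molecules; in this class two molecules meet at the saddle point; all at B3LYP-D3(BJ)/def2-SVP in the gas phase, the geometries and harmonic frequencies too. Zero-point energy is what a molecule's vibrations keep at absolute zero; a barrier takes in its change from starting point to saddle point. In electronic energy 11.6 kcal/mol, with zero-point energy 12.8 kcal/mol: this reaction's correction comes to +1.2 kcal/mol. Over 47 counted reactions of the class: a median of +1.0 kcal/mol, +0.7 kcal/mol to +1.7 kcal/mol for four in five. Adding 1.0 kcal/mol to the electronic barrier of each of these reactions gave the one with zero-point energy to within 0.7 kcal/mol in at least four cases in five: the margin to keep. This reaction's own sum, 12.6 kcal/mol, misses the computed 12.8 kcal/mol by 0.2 kcal/mol: inside the margin.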